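At the top of the climb, how much of the new bond is actually in place? Let us put the step on the board and read it from the left: `C[C-:4]([CH:6]=[CH2:2])[N+:9]#[C:7]C1OCCO1>>C[C:4]1=[CH:6][CH2:2][C:7](C2OCCO2)=[N:9]1`.

The step drawn here, read from left to right, is a 1,5-electrocyclisation of a C-vinyl nitrile ylide.

We start with what the drawing tells us. C4 carries the formal negative charge, a methyl group and the vinyl group, whose inner carbon is C6 and whose methylene end is C2. N9 carries the formal positive charge and stands between C4 and C7, with a triple bond to C7. C7 bears a ring with two oxygens, bonded through the carbon that stands between them. The drawing marks one bond that forms, C7-C2, and it closes the chain on itself. C4-C6 rises to a double bond, C6-C2 drops to a single bond, and C7-N9 drops to a double bond. The product has two rings of five atoms each.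

Now the questions for the board. How long is C7-C2 at the transition state? How much of the vinyl double bond has shifted by then? And as the two ends meet, what happens to the charge on each of them?

The bond orders are of Wiberg's kind, in the IAO basis and the charges are IAO charges, at B3LYP-D3(BJ)/def2-SVP. The optimised saddle point has a C7-C2 distance of 2.46 Å at the transition state, set against a C7-C2 distance of 1.51 Å at the product end of the path. How much bond is that? The same structure has a C7-C2 bond order of 0.30 at the transition state, and C7-C2 has covered 23% of the way to its product bond order. Along the chain, the calculation finds a C4-C6 bond order of 1.31, a C6-C2 bond order of 1.60 and a C4-N9 bond order of 1.37.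

Now the two carbons that meet. For the charges we have -0.09 e on C7 at the reactant end of the path and -0.01 e on C7 at the transition state. Beside them stand -0.31 e on C2 at the reactant end of the path and -0.32 e on C2 at the transition state.

Where on the path does this structure stand? The transition state is early, and the path has a single stage.

That leaves the energies: how high is the climb, and where does the step end? Here energies are given in electronic energy at ωB97M-V/def2-TZVP//B3LYP-D3(BJ)/def2-SVP in the gas phase and a barrier is counted from the reactant at its lowest located minimum, unless something else is named. The calculation gives a 12.1 kcal/mol barrier above the reactant at its lowest located minimum, in electronic energy at ωB97M-V/def2-TZVP//B3LYP-D3(BJ)/def2-SVP in the gas phase. The step ends with a reaction energy that comes to -51.3 kcal/mol between the reactant and the product, each at its lowest located minimum, in electronic energy at ωB97M-V/def2-TZVP//B3LYP-D3(BJ)/def2-SVP in the gas phase.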